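The forecaster judged the triple bond in `c1ccc([N+:5](=[CH2:6])[O-:8])cc1.COC(=O)C[C:2]#[CH:4]>>COC(=O)C[C:2]1=[CH:4][CH2:6][N:5](c2ccccc2)[O:8]1` to be unactivated. As drawn, from left to right, this step is a 1,3-dipolar cycloaddition of a nitrone to an alkyne. Partner A is `[CH2:6]=[N+:5]([O-:8])c1ccccc1`, which bears N5, C6 and O8, and partner B is `[CH:4]#[C:2]CC(=O)OC`, which bears C2 and C4.

Notes on the drawing, for my later self. C6 is a methylene end, double-bonded to N5. N5 carries the formal positive charge and the phenyl ring, and O8 carries the formal negative charge. C4 is the terminal alkyne carbon with its hydrogen. C2 is the internal alkyne carbon, and it holds the side chain with a methylene group between it and the ester group. Two bonds form, C6-C4 and O8-C2, so a ring of five atoms closes: N5, C6, C4, C2 and O8. C6-N5 drops to a single bond. In the product, C4-C2 is drawn as a double bond, the side chain stays on C2, and the phenyl ring stays on N5.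

Now the forecaster's line of thought. The forecaster reasoned that the ester could pull only weakly through the methylene group and could offer no conjugation to the triple bond. It reasoned that the phenyl group should draw some charge out of the nitrone and slightly lower its reactivity. The forecaster argued that the triple bond would have to give up its linearity on the way to the transition state. From these points the forecaster inferred a figure for the barrier. It reasoned that the bond at the unsubstituted terminus would form ahead of the one at the substituted carbon, so C6-C4 should be shorter than O8-C2 at the transition state. The forecaster reasoned that a strongly exothermic step should reach its transition state early, with both forming bonds still long and the alkyne only modestly bent.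

Over to the calculation, geometry first. The path has a single stage, and its transition state has a single imaginary frequency of 409i cm-1. The optimised structure has C6-C4 at 2.17 Å at the transition state. The forecast of 2.22 Å for C6-C4 is 0.05 Å longer than the calculated value and counts as a hit. The second forming bond stands at O8-C2 at 2.19 Å. The forecast of 2.35 Å for O8-C2 is 0.16 Å longer than the calculated value. For scale, the end of the path holds C6-C4 at 1.51 Å at the product end of the path and O8-C2 at 1.37 Å. What does the motion across the top of the barrier look like? C6-C4 makes up 65% of the stretching of the two forming bonds in the imaginary mode, and O8-C2 makes up 35% of the stretching of the two forming bonds in the imaginary mode.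

Next comes the bonding, and a convention to keep in mind for it: charges are IAO charges and bond orders are Wiberg bond orders in the IAO basis, at B3LYP-D3(BJ)/def2-SVP. The two new bonds carry a C6-C4 bond order of 0.35 at the transition state and an O8-C2 bond order of 0.27. Inside the partners, the structure has a C6-N5 bond order of 1.38, a C4-C2 bond order of 2.51 and an N5-O8 bond order of 1.22. How far have the new bonds come? C6-C4 has made 34% of its change in bond order, and O8-C2 has made 25% of its change in bond order. The two forming bonds have made 30% of their change in bond order on average, and the calculation adds a synchronicity of 0.85 at the transition state. The blind forecast that the transition state would be early holds: the saddle point is early.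

Charges only mean something in pairs, so each atom gets its start and its value at the top. Partner A begins with -0.25 e on C6 at the reactant end of the path and -0.52 e on O8. Its two reacting ends then carry -0.18 e on C6 at the transition state and -0.46 e on O8. Partner B begins with -0.24 e on C4 at the reactant end of the path and -0.01 e on C2. Its two reacting carbons then carry -0.25 e on C4 at the transition state and 0.03 e on C2.

Frontier orbitals next. Partner A has the HOMO of partner A at -6.2 eV at B3LYP-D3(BJ)/def2-SVP and the LUMO of partner A at -1.6 eV at B3LYP-D3(BJ)/def2-SVP. Partner B has the HOMO of partner B at -7.5 eV at B3LYP-D3(BJ)/def2-SVP and the LUMO of partner B at 0.1 eV at B3LYP-D3(BJ)/def2-SVP. Across the two partners, the gap from the HOMO of partner B to the LUMO of partner A at B3LYP-D3(BJ)/def2-SVP, 5.9 eV, is smaller than the gap from the HOMO of partner A to the LUMO of partner B at B3LYP-D3(BJ)/def2-SVP, 6.2 eV.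

Now the energies, with the convention written down once: unless something else is named, barriers are counted from the separated molecules and given in electronic energy, in the gas phase, at ωB97M-V/def2-TZVP//B3LYP-D3(BJ)/def2-SVP. What does it cost to bend the partners into shape? The electronic distortion energy of partner A at B3LYP-D3(BJ)/def2-SVP in the gas phase, 9.5 kcal/mol, and that of partner B, 9.3 kcal/mol, are about the same. Against that cost stands an electronic interaction energy of -17.3 kcal/mol between the two distorted partners at the transition state at B3LYP-D3(BJ)/def2-SVP in the gas phase. For the step as a whole, the calculation has a -56.8 kcal/mol reaction energy at ωB97M-V/def2-TZVP//B3LYP-D3(BJ)/def2-SVP in the gas phase, in electronic energy, between the separate, relaxed molecules of the two sides. That leaves the height of the climb, and here the calculation gives a 7.4 kcal/mol barrier at ωB97M-V/def2-TZVP//B3LYP-D3(BJ)/def2-SVP in the gas phase, in electronic energy, above the separated molecules. The blind forecast of 16.5 kcal/mol for the barrier in electronic energy above the separated molecules at ωB97M-V/def2-TZVP//B3LYP-D3(BJ)/def2-SVP in the gas phase lies 9.1 kcal/mol over the calculated value.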